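The forecaster could see the drawn structures, the list of bonds that change, and the level and medium asked for; it saw no energy, no length and no bond order. The reactant `[H]/N=[CH:4]/[C:8](C)(C)/[N:3]=[CH:5]/C` carries two imine units on one quaternary carbon. C8 bears two methyl groups, the imine carbon C4 and the imine nitrogen N3. In the product `[H]/N=[CH:4]/[N+:3](=[CH:5]\C)[C-:8](C)C` the carbon C4 stands on N3. C8-C4 breaks and C4-N3 forms, so C4 moves from a carbon to the nitrogen next to it. As drawn, N3 then has a formal positive charge and C8, left with its two methyl groups, a formal negative charge.

The forecaster pictured C4 bridging between C8 and N3 on its way across. It reasoned that the lone pair of the nitrogen would capture the migrating carbon. The forecaster mistakenly judged that the negative carbon of the product would have only methyl groups beside it (C8 is also bonded to the iminium nitrogen N3, which helps to stabilise the charge), and it thought the methyl groups to be poor supports for such a charge. The product was therefore expected to lie high above the neutral reactant, all the more so as no solvent would soften the separation of charge. From this the forecaster inferred that the transition state would look like the product, with the new bond already fairly well made and the old bond considerably stretched. The forecaster thought that the imine carbon could take up some electron density while bridging, but it expected this help to be limited. A high barrier was expected on these grounds.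

Geometry comes first. At the saddle point the optimised structure has a C4-N3 distance of 1.47 Å at the transition state, to be set beside a C4-N3 distance of 1.44 Å at the product end of the path. The blind forecast of 1.80 Å for C4-N3 at the transition state is 0.33 Å longer than the calculated value. The bond that is given up starts from a C8-C4 distance of 1.53 Å at the reactant end of the path and shows a C8-C4 distance of 1.87 Å at the transition state. For this second length, the forecast of 2.05 Å for C8-C4 is 0.18 Å longer than the calculated value. The saddle point has a single imaginary frequency of 326i cm-1; of the stretching of the two forming and breaking bonds in the imaginary mode, C8-C4 makes up 95%.

How far has each bond come in terms of electrons? Here the charges are IAO charges and the bond orders are of Wiberg's kind, in the IAO basis, at B3LYP-D3(BJ)/def2-SVP. The analysis assigns a C4-N3 bond order of 0.86 at the transition state and a C8-C4 bond order of 0.44. Expressed as progress, C4-N3 has covered 87% of the way to its product bond order, while C8-C4 has covered 55% of the way to its product bond order. The two forming and breaking bonds have made 71% of their change in bond order on average. On the position of the saddle point along the path, the blind forecast that the transition state would be late holds: this is a late transition state.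

The charges follow the same atoms. N3 goes from a charge of -0.30 e on N3 at the reactant end of the path to a charge of -0.08 e on N3 at the transition state. C8 goes from a charge of 0.13 e on C8 at the reactant end of the path to a charge of 0.06 e on C8 at the transition state.

Energies remain, and what follows is electronic energy at ωB97M-V/def2-TZVP on geometries from B3LYP-D3(BJ)/def2-SVP in the gas phase wherever nothing else is named, with each barrier counted from the minimum at the reactant end of the path. The calculation finds a reaction energy in electronic energy between the minima at the two ends of the path at ωB97M-V/def2-TZVP//B3LYP-D3(BJ)/def2-SVP in the gas phase that comes to 46.5 kcal/mol. The climb to the saddle point is a barrier in electronic energy above the minimum at the reactant end of the path at ωB97M-V/def2-TZVP//B3LYP-D3(BJ)/def2-SVP in the gas phase that comes to 59.2 kcal/mol. The blind forecast of 46.0 kcal/mol for the barrier in electronic energy above the minimum at the reactant end of the path at ωB97M-V/def2-TZVP//B3LYP-D3(BJ)/def2-SVP in the gas phase lies 13.2 kcal/mol under the calculated value.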